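What is the barrier of the step `C1CCC[C@@H]2[N:8]1C[C@@H](C2)CNC(c1c(OC)cc(N)c(c1)Cl)=O.C[CH2:9][Br:3]>>COc1cc(N)c(Cl)cc1C(=O)NC[C@@H]1C[C@@H]2CCCC[N@+:8]2([CH2:9]C)C1.[Br-:3]`, and what exactly does that number stand for?

The substrate holds a six-membered ring fused to a five-membered ring. N8 is shared by both rings, is bonded to three carbons and carries no hydrogen. Its neighbours are two ring methylene carbons and the methine carbon at the ring fusion. The amide side chain, which ends in a benzene ring bearing chlorine, amino and methoxy groups, sits on the five-membered ring. In the bromoethane, C9 is a methylene carbon bearing a methyl group and Br3. Between the two sides, N8-C9 forms and C9-Br3 breaks. In the product N8 carries four carbons and a formal positive charge, and Br3 is a bromide ion.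

What happens here is an SN2 attack on an alkyl halide by a tertiary amine.

How high is the saddle point, in which kind of energy, and from which zero?

For the answer, the scale is gas-phase electronic energy, from the isolated molecules, where nothing else is named. The origin of both energies and geometries is a neural network potential, OrbMol v2.

The step has a barrier of 19.2 kcal/mol, in electronic energy, above the separated molecules. The path started from a single starting conformer.

What happens to this number when the kind of energy changes? Free energy (low modes after Grimme, 298 K, 1 atm) instead of electronic energy lifts the barrier counted from the isolated molecules by 14.3 kcal/mol. In that treatment each vibration's entropy lies between that of a harmonic oscillator and that of a free rotor, the softer vibrations standing closer to the rotor, while zero-point energy and enthalpy stay harmonic. The step now carries a barrier of 33.5 kcal/mol, in free energy, above the isolated molecules.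

That leaves the zero: where does the count begin? The second zero gives a barrier of 26.1 kcal/mol, in electronic energy, above the complex of both partners. From the partners' complex the electronic barrier is 6.9 kcal/mol higher than from the separated molecules. Its counterpart is a barrier of 27.4 kcal/mol, in free energy, above the two partners' complex. The potential approximates ωB97M-V with def2-TZVPD.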